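`c1ccc([CH2:5]/[CH:2]=[CH:9]\[CH:8]=[CH2:4])cc1>>c1ccc(/[CH:5]=[CH:2]/[CH:9]=[CH:8]\[CH3:4])cc1`

`FC(F)(F)[CH2:5]/[CH:2]=[CH:9]\[CH:8]=[CH2:4]>>FC(F)(F)/[CH:5]=[CH:2]/[CH:9]=[CH:8]\[CH3:4]`

As drawn, from left to right, either reaction is a [1,5]-sigmatropic hydrogen shift.

The phenyl member and the trifluoromethyl member share a reacting chain of five carbons, C5, C2, C9, C8 and C4, and the hydrogen H5 that travels along it. In each reactant C5 is a methylene carbon that carries H5 and one further hydrogen. C2-C9 is a cis double bond, joined through the single bond C9-C8 to a second double bond, C8-C4, which ends in the terminal methylene carbon C4. In both members H5-C4 forms and H5-C5 breaks. The drawn double bonds shift with the hydrogen: C5-C2 rises to a double bond, C9-C8 rises to a double bond, C2-C9 drops to a single bond and C8-C4 drops to a single bond. One group differs. The phenyl member carries a phenyl ring on C5, and the trifluoromethyl member carries a trifluoromethyl group there; in each, the group stands directly on the carbon that gives up H5. The products are again open-chain dienes: C4 is now the carbon of a terminal methyl group, C5-C2 is a trans double bond bearing the group on C5, and C9-C8 is a cis double bond.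

Each structure is the one optimised at B3LYP-D3(BJ)/def2-SVP, whatever the level of its energy; every barrier below is an electronic energy in the gas phase; a gap is called only where it is larger than 1.0 kcal/mol; a barrier means, for both members, the height above the reactant at its lowest located minimum.

At B3LYP-D3(BJ)/def2-SVP the calculation gives 31.1 kcal/mol for the phenyl member and 35.4 kcal/mol for the trifluoromethyl member: the two lie 4.3 kcal/mol apart, and the phenyl member has the lower barrier.

At B3LYP-D3(BJ)/def2-TZVP the barrier is 32.6 kcal/mol for the phenyl member and 37.0 kcal/mol for the trifluoromethyl member: the phenyl member has the lower one, by 4.4 kcal/mol.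

The change from B3LYP-D3(BJ)/def2-SVP to B3LYP-D3(BJ)/def2-TZVP moves the phenyl member's barrier by +1.5 kcal/mol and the trifluoromethyl member's by +1.6 kcal/mol; with its sign, as the trifluoromethyl member's barrier less the phenyl member's, the gap reads +4.3 kcal/mol and then +4.4 kcal/mol: a move of 0.1 kcal/mol.

Taking the counted pairs of the class together, 146 pairs of 105 reactions, a barrier's move has a median size of 1.5 kcal/mol, a gap's move one of 0.2 kcal/mol, and eight of ten gaps move by no more than 0.4 kcal/mol; the order that is called at B3LYP-D3(BJ)/def2-SVP, in 58 pairs, stands at B3LYP-D3(BJ)/def2-TZVP in 51, is turned round in none and is too close to call in 7; this pair is one of those counted.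

With a further pair of the class in view, the estimate of the gap at B3LYP-D3(BJ)/def2-TZVP is the gap at B3LYP-D3(BJ)/def2-SVP, to within 0.4 kcal/mol in eight cases of ten; a barrier by itself moves by 1.5 kcal/mol in the median, at least twice as far as a gap (0.2 kcal/mol); these numbers are on the change of level alone, not on how true either level is.

The gap of this pair moves by 0.1 kcal/mol, which lies within the 0.4 kcal/mol of eight in ten; the pair's order holds: the phenyl member has the lower barrier at B3LYP-D3(BJ)/def2-SVP and at B3LYP-D3(BJ)/def2-TZVP.

How often such an estimate holds was counted on some computed cases of the class; for further cases it may hold less often.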